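Which groups sit at the atoms that react in this step, and which bonds are new on the product side?

Begin with the drawing: `Fc1cc(F)cc([C:7]#[N+:3][CH2-:4])c1.CN(C)C(=O)[C:5]#[N:6]>>CN(C)C(=O)[C:5]1=[N:6][CH2:4][N:3]=[C:7]1c1cc(F)cc(F)c1`. As drawn, from left to right, this step is a 1,3-dipolar cycloaddition of a nitrile ylide to a cyano group.

The molecule on the left with the charges carries a difluorophenyl ring on C7, with a fluorine atom at each of the two positions meta to C7. C7 has a triple bond to N3, which bears the positive formal charge. N3 is joined to C4, a methylene end that bears the negative formal charge. The second molecule on the left is an amide: its carbonyl carbon carries a nitrogen with two methyl groups and is bonded on its other side to C5, the carbon of the cyano group. C5 has a triple bond to N6, which bears no substituent.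

The right side is one neutral molecule with a five-membered ring of three carbon atoms and two nitrogen atoms. Two bonds are new there. C7-C5 joins the carbon that bears the difluorophenyl ring to the carbon that bears the amide group, and C4-N6 joins the methylene end to the nitrogen of the cyano group. No bond breaks as drawn. C5-N6, a triple bond on the left, is a double bond on the right, and C7 now has a double bond to N3. The methylene carbon C4 stands between the two ring nitrogens, and neither N3 nor C4 bears a formal charge on this side.

One set of geometries, optimised at B3LYP-D3(BJ)/def2-SVP, serves both levels; each reaction energy is taken between the separate, relaxed molecules of the two sides; electronic energies in the gas phase are used throughout. This step's reaction energy is -63.1 kcal/mol at M06-2X/def2-TZVP and -67.3 kcal/mol at ωB97M-V/def2-TZVP: the reaction energy shifts by -4.2 kcal/mol. Within the class, over 54 counted steps, the median shift is -4.0 kcal/mol and eight of ten fall between -4.6 kcal/mol and -3.4 kcal/mol; among those counted, this step lies inside that span. For a further step in this class, the estimate of the reaction energy at ωB97M-V/def2-TZVP is the value at M06-2X/def2-TZVP less 4.0 kcal/mol; 0.6 kcal/mol is the margin (how far that span reaches from its median); that margin is on the change of level alone. Applied to this step, the rule turns -63.1 kcal/mol into -67.1 kcal/mol (less 4.0 kcal/mol); the calculation at ωB97M-V/def2-TZVP has -67.3 kcal/mol; the two values lie 0.2 kcal/mol apart, inside the margin; if the 4.0 kcal/mol is left out, the gap comes to 4.2 kcal/mol.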